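How far along its path does the saddle point of the step `CC[N+:8](=[CH2:3])[O-:7].O=C1OC[CH:9]=[CH:6]1>>CC[N:8]1[CH2:3][C@H:9]2COC(=O)[C@H:6]2[O:7]1` lie, and where does that stand among the steps of its class?

Two bonds have to be made, C3-C9 and O7-C6. Of the double bonds drawn on the left, C3-N8 drops to a single bond, and C9-C6 drops to a single bond. As drawn, no bond breaks outright. O7 is joined to N8 by a single bond on both sides of the arrow.

As drawn, from left to right, this step is a 1,3-dipolar cycloaddition of a nitrone to an alkene.

The nitrone `[CH2:3]=[N+:8]([O-:7])CC` supplies the methylene end C3, the nitrogen N8 and the oxygen O7. N8 carries the formal positive charge and an ethyl group, besides its double bond to C3 and its single bond to O7. O7 carries the formal negative charge and has no other neighbour. C3 bears two hydrogens.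

The alkene `O=C1[CH:6]=[CH:9]CO1` supplies C9 and C6. Its ring, of five atoms as drawn, is a cyclic ester: the carbonyl carbon, C6, C9, a methylene carbon and the ring oxygen, in that order. C6 stands next to the carbonyl carbon of the ester group. C9 stands next to the methylene carbon, which is bonded to the ring oxygen. Each of C6 and C9 bears one hydrogen.

In the product `CC[N:8]1[CH2:3][C@H:9]2COC(=O)[C@H:6]2[O:7]1`, O7 is bonded to C6, the carbon next to the carbonyl group, and C3 is bonded to C9, the carbon next to the methylene carbon. N8 keeps its ethyl group and is now a neutral ring nitrogen, bonded to C3 and O7. The cyclic ester stays in place, and a second ring, containing N8, C3, C9, C6 and O7, shares the bond C9-C6 with it. C9 and C6 are drawn as stereocentres in the product, each with one hydrogen.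

At the saddle point the reacting atoms form a ring of five atoms, and the shape of this transition state is exo.

How far a bond has come means the share that it has made of its change in Wiberg bond order between the path's two ends; energies are electronic, at B3LYP-D3(BJ)/def2-SVP, in the gas phase, counted from the complex of the two partners. 11.7 kcal/mol up to the saddle point, -19.7 kcal/mol from end to end of the path. At the saddle point C3-C9 measures 2.08 Å (bond order 0.45) and O7-C6 measures 2.16 Å (bond order 0.32). At the saddle point the two forming bonds have come 40% of their way on the mean; its class, 415 steps computed alike, has a median of 39%, with eight of ten from 30% to 42%: this step lies inside that span. These steps split at their median reaction energy, -20.9 kcal/mol: the more downhill half has its saddle points at a median of 37%, the other half at 41%: in this class the bonds have come less far at the saddle points of the more downhill steps; this step is of the less downhill half. Three classes, computed alike and ordered by their median reaction energies, each with that median and, behind it, the median of how far the bonds have come at its saddle points: 165 steps of the kind a Curtius rearrangement: -47.7 kcal/mol, 35%; this step's own class, 415 steps: -20.9 kcal/mol, 39%; 73 steps of the kind a 1,5-shift of an acyl group between the two oxygens of an enol ester of a 1,3-dicarbonyl compound: +0.3 kcal/mol, 50%. On a next step of this step's class allow for 9 points to either side of the class's median: eight of ten or more of its steps lie within that; less far the more downhill that next step is. At the more reliable ωB97M-V/def2-TZVP the median reaction energy for the Curtius rearrangement would be about -56 kcal/mol in place of -47.7 kcal/mol.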